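Let us put the two molecules on the board: `C[C:7](C(F)(F)F)=[CH2:8]` and `Fc1cc(F)cc([C:4](=[O:9])[O:6][OH:5])c1`. C7 carries a methyl group and a trifluoromethyl group, and C8 is a methylene end. In the other molecule, O5 carries H5 and is bonded to O6. O6 is bonded to C4, and C4 bears O9 and a difluorophenyl ring. Here is the whole change as drawn: `C[C:7](C(F)(F)F)=[CH2:8].Fc1cc(F)cc([C:4](=[O:9])[O:6][OH:5])c1>>C[C@:7]1(C(F)(F)F)[CH2:8][O:5]1.Fc1cc(F)cc([C:4]([OH:9])=[O:6])c1`. The step drawn here, read from left to right, is an epoxidation of an alkene by a peracid (the Prilezhaev reaction).

Let us read the two sides bond by bond. C8-O5 and C7-O5 are new bonds. O5-O6 breaks, O5-H5 breaks and H5-O9 forms. C8-C7 drops to a single bond, C4-O9 drops to a single bond, and O6-C4 rises to a double bond. One product holds a three-membered ring of two carbons and one oxygen.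

We take the saddle point of this step and the minima on both sides as optimised at B3LYP-D3(BJ)/def2-SVP in gas phase. Every other level on our board is a single point on those structures. How high is the barrier, and how far does its number differ from one level to the next? What does the reaction energy come to at each?

Barriers are counted from the separated molecules; unless something else is named they are given in electronic energy, in the gas phase, at B3LYP-D3(BJ)/def2-SVP. The step has a barrier in electronic energy above the separated molecules at B3LYP-D3(BJ)/def2-SVP in the gas phase that comes to 13.8 kcal/mol. Across the whole step stands a reaction energy of -49.3 kcal/mol in electronic energy between the separate, relaxed molecules of the two sides at B3LYP-D3(BJ)/def2-SVP in the gas phase.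

What part of that barrier belongs to the dispersion term? At B3LYP-D3(BJ)/def2-SVP, in electronic energy, the D3(BJ) dispersion term lowers the barrier, counted from the separated molecules, by 4.5 kcal/mol. With that term left out, the step has a barrier in electronic energy above the separated molecules at B3LYP/def2-SVP//B3LYP-D3(BJ)/def2-SVP in the gas phase that comes to 18.3 kcal/mol. Across the step we then write a reaction energy of -49.4 kcal/mol in electronic energy between the separate, relaxed molecules of the two sides at B3LYP/def2-SVP//B3LYP-D3(BJ)/def2-SVP in the gas phase.

Another basis set comes next. Here the step has a barrier in electronic energy above the separated molecules at B3LYP-D3(BJ)/6-31G(d)//B3LYP-D3(BJ)/def2-SVP in the gas phase that comes to 12.2 kcal/mol. Its two sides are separated by a reaction energy of -47.5 kcal/mol in electronic energy between the separate, relaxed molecules of the two sides at B3LYP-D3(BJ)/6-31G(d)//B3LYP-D3(BJ)/def2-SVP in the gas phase. In electronic energy in the gas phase, the change from B3LYP-D3(BJ)/def2-SVP to B3LYP-D3(BJ)/6-31G(d)//B3LYP-D3(BJ)/def2-SVP lowers the barrier, counted from the separated molecules, by 1.6 kcal/mol.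

Two further levels remain on the board, and we ask the same questions of each. The calculation assigns this saddle point a barrier in electronic energy above the separated molecules at M06-2X/6-311+G(d,p)//B3LYP-D3(BJ)/def2-SVP in the gas phase that comes to 27.2 kcal/mol. For the two sides we note a reaction energy of -55.8 kcal/mol in electronic energy between the separate, relaxed molecules of the two sides at M06-2X/6-311+G(d,p)//B3LYP-D3(BJ)/def2-SVP in the gas phase. In electronic energy in the gas phase, the change from B3LYP-D3(BJ)/def2-SVP to M06-2X/6-311+G(d,p)//B3LYP-D3(BJ)/def2-SVP raises the barrier, counted from the separated molecules, by 13.4 kcal/mol.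

The last entry gives the step a barrier in electronic energy above the separated molecules at ωB97X-D/def2-TZVP//B3LYP-D3(BJ)/def2-SVP in the gas phase that comes to 25.2 kcal/mol. Beside it we write a reaction energy of -51.8 kcal/mol in electronic energy between the separate, relaxed molecules of the two sides at ωB97X-D/def2-TZVP//B3LYP-D3(BJ)/def2-SVP in the gas phase. In electronic energy in the gas phase, the change from B3LYP-D3(BJ)/def2-SVP to ωB97X-D/def2-TZVP//B3LYP-D3(BJ)/def2-SVP raises the barrier, counted from the separated molecules, by 11.4 kcal/mol.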